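`CC(C)(C1CC1)[C:4]#[CH:1].C[B:3](Cl)[Cl:8]`

At one end of the alkyne, C1 carries only a hydrogen atom. At the other end, C4 is bonded to a quaternary carbon that bears two methyl groups and a cyclopropyl ring. In the other molecule, the boron atom B3 carries a methyl group and two chlorine atoms, one of which is Cl8. The reaction as drawn is `CC(C)(C1CC1)[C:4]#[CH:1].C[B:3](Cl)[Cl:8]>>CC(C)(C1CC1)/[C:4](=[CH:1]/[B:3](C)Cl)[Cl:8]`. As drawn, from left to right, this step is a haloboration of an alkyne, boron and the halogen adding to one side over four centres. Setting the two sides against each other, C1-B3 forms, C4-Cl8 forms and B3-Cl8 breaks. In the product, C1 and C4 are joined by a double bond, C1 holds the boron atom and C4 holds Cl8, while B3 keeps its methyl group and its other chlorine atom.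

How high is the saddle point of this step? From which starting point is that height counted, and how far does the number move when the starting point, the level of theory or the surrounding medium changes?

Any energy needs its convention stated. The setting, unless another is named: electronic energy, ωB97M-V/def2-TZVP//B3LYP-D3(BJ)/def2-SVP, the gas phase, with a barrier measured from the separated molecules. The step has to cross a barrier of 12.4 kcal/mol above the separated molecules, in electronic energy at ωB97M-V/def2-TZVP//B3LYP-D3(BJ)/def2-SVP in the gas phase. The separated molecules are one possible zero. The two partners also form a complex at the reactant end of the path, and that minimum is a starting point of its own. The same saddle point presents a barrier of 15.0 kcal/mol above the complex of the two partners, in electronic energy at ωB97M-V/def2-TZVP//B3LYP-D3(BJ)/def2-SVP in the gas phase. The distance between the two zeros can also be read at the level used for the geometries. Counted from the complex of the two partners the barrier in electronic energy at B3LYP-D3(BJ)/def2-SVP in the gas phase is 4.7 kcal/mol higher than counted from the separated molecules. The depth of the complex is no sharp number here: in a double-zeta basis close partners borrow each other's basis functions, and that lowers both the complex and the transition state by a few kcal/mol against the separated molecules.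

The geometries can stay fixed while the level of theory changes. Level after level on the same structures (the saddle point and the minima on both sides, from B3LYP-D3(BJ)/def2-SVP), the barrier in electronic energy above the separated molecules in the gas phase reads 8.0 kcal/mol at B3LYP-D3(BJ)/def2-SVP, 13.3 kcal/mol at M06-2X/6-311+G(d,p), 5.1 kcal/mol at PBE0-D3(BJ)/def2-SVP and 12.4 kcal/mol at ωB97M-V/def2-TZVP. Each of the other levels can also be set against the one that produced the structures. With B3LYP-D3(BJ)/def2-SVP as the reference, M06-2X/6-311+G(d,p)//B3LYP-D3(BJ)/def2-SVP gives a barrier, counted from the separated molecules, that is 5.3 kcal/mol higher, in electronic energy in the gas phase, while with B3LYP-D3(BJ)/def2-SVP as the reference, PBE0-D3(BJ)/def2-SVP//B3LYP-D3(BJ)/def2-SVP gives a barrier, counted from the separated molecules, that is 2.9 kcal/mol lower, in electronic energy in the gas phase.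

A surrounding continuum enters next, with two models for each of two solvents. Going from the gas phase to a conductor-like polarizable continuum model of toluene at B3LYP-D3(BJ)/def2-SVP, in electronic energy, lowers the barrier, counted from the separated molecules, by 2.3 kcal/mol, and going from the gas phase to the SMD (solvation model based on density) continuum model of toluene at B3LYP-D3(BJ)/def2-SVP, in electronic energy, lowers the barrier, counted from the separated molecules, by 2.0 kcal/mol. Going from the gas phase to a conductor-like polarizable continuum model of acetonitrile at B3LYP-D3(BJ)/def2-SVP, in electronic energy, lowers the barrier, counted from the separated molecules, by 4.4 kcal/mol, and going from the gas phase to the SMD (solvation model based on density) continuum model of acetonitrile at B3LYP-D3(BJ)/def2-SVP, in electronic energy, lowers the barrier, counted from the separated molecules, by 4.2 kcal/mol.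

The remaining question is where the step leads. The step ends with a -12.7 kcal/mol reaction energy between the minima at the two ends of the path, in electronic energy at ωB97M-V/def2-TZVP//B3LYP-D3(BJ)/def2-SVP in the gas phase. The path shows a -14.6 kcal/mol reaction energy between the minima at the two ends of the path, in electronic energy at B3LYP-D3(BJ)/def2-SVP in the gas phase.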